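Let us start from the drawing: `COc1cn[nH:6][c:2](=[O:3])c1.[OH2:9]>>COc1cn[n:6][c:2]([OH:3])c1.[OH2:9]`. In the six-membered ring, N6 bears H6 and is bonded to C2, which bears O3 as a carbonyl oxygen. N6 has a second ring nitrogen on its other side, and a methoxy group stands two ring bonds away from C2. Partner A is `COc1cn[nH:6][c:2](=[O:3])c1`, which bears C2, O3, H6 and N6, and partner B is `[OH2:9]`, which bears H9 and O9. As drawn, from left to right, this step is a tautomerisation by a 1,3-proton shift over one relay molecule.

Reading across the arrow, H6 leaves N6 for O9, and H9 leaves O9 for O3. Two bonds form, H6-O9 and O3-H9, and two break, H6-N6 and O9-H9. C2-O3 drops to a single bond. What is open? How long are these four bonds at the saddle point? Which of them has come furthest? How high is the climb, and where does the step end?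

We begin at the reactant end of the path, with H6-N6 measuring 1.02 Å at the reactant end of the path and O9-H9 measuring 0.99 Å. The optimised saddle point has H6-O9 at 1.28 Å and O3-H9 at 1.12 Å and H6-N6 at 1.24 Å and O9-H9 at 1.35 Å at the transition state.

To compare progress we need a common measure. The bond orders are of Wiberg's kind, in the IAO basis and the charges are IAO charges, at B3LYP-D3(BJ)/ma-def2-SVP (with p functions on hydrogen). Taking the two new bonds, O3-H9 has made 68% of its change in bond order at the transition state, and H6-O9 has made 48% of its change in bond order. At the transition state, H6-O9 is less advanced than O3-H9. Turning to the two bonds that break, O9-H9 has made 65% of its change in bond order at the transition state, and H6-N6 has made 46% of its change in bond order. Along the path O3-H9 and O9-H9 change together. The four forming and breaking bonds have made 57% of their change in bond order on average at the transition state, with a synchronicity of 0.88 at the transition state. This is a central transition state, and the path has a single stage.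

And what about O3, the atom receiving H9? It carries a charge of -0.58 e on O3 at the reactant end of the path and then a charge of -0.52 e on O3 at the transition state.

Now for the energies: read every energy as electronic energy at ωB97M-V/def2-TZVP on geometries from B3LYP-D3(BJ)/ma-def2-SVP (with p functions on hydrogen) in a conductor-like polarizable continuum model of water unless the sentence names something else, and every barrier as measured from the separated molecules; the geometries were optimised in that medium too. How high is the barrier? The calculation gives a barrier above the separated molecules, in electronic energy at ωB97M-V/def2-TZVP//B3LYP-D3(BJ)/ma-def2-SVP (with p functions on hydrogen) in a conductor-like polarizable continuum model of water that comes to 14.0 kcal/mol.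

What does it cost to bend each partner into shape? The electronic distortion energy of partner A at B3LYP-D3(BJ)/ma-def2-SVP (with p functions on hydrogen) in a conductor-like polarizable continuum model of water, 22.4 kcal/mol, is smaller than that of partner B, 41.9 kcal/mol. The 22.4 kcal/mol of electronic energy to distort partner A, the 41.9 kcal/mol of electronic energy to distort partner B and the electronic interaction energy of -51.5 kcal/mol between them add up to the barrier of 12.8 kcal/mol in electronic energy above the separated molecules at B3LYP-D3(BJ)/ma-def2-SVP (with p functions on hydrogen) in a conductor-like polarizable continuum model of water.

And where does the step end? The computed result is a reaction energy between the separate, relaxed molecules of the two sides, in electronic energy at ωB97M-V/def2-TZVP//B3LYP-D3(BJ)/ma-def2-SVP (with p functions on hydrogen) in a conductor-like polarizable continuum model of water that comes to 8.6 kcal/mol.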